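Student: When the ring in `N[CH:3]1[CH2:5][C:1](=O)[NH:9]1` splits into two fragments, which ring bond goes, and how high is the climb?

Tutor: Start with what the drawing tells you. The ring has four atoms: C3, N9, C1 and C5. C3 carries an amino group outside the ring and is also bonded to the ring nitrogen N9. C1 is the carbonyl carbon, bonded to N9 on one side and to the methylene carbon C5 on the other. The labelled reaction is `N[CH:3]1[NH:9][C:1](=O)[CH2:5]1>>[H]/[N:9]=[CH:3]\N.O=[C:1]=[CH2:5]`. Two ring bonds are cut: C3-C5 breaks and N9-C1 breaks. The fragments are `[H]/[N:9]=[CH:3]\N` and `[CH2:5]=[C:1]=O`. In them C3-N9 rises to a double bond and C5-C1 rises to a double bond. The reacting atoms are the four ring atoms themselves.

A forecaster who saw only the structures tried to answer your question. The forecaster reasoned that positive charge growing on C3 would be shared by the two nitrogens attached to it. It reasoned that negative charge growing on C5 would spread onto the carbonyl oxygen next door. Cutting the other bond at the start would, in the forecaster's view, leave fragments with weaker support. It therefore expected C3-C5 to go ahead of N9-C1. The forecaster thought the saddle would be mainly a matter of C3-C5 cleavage, and it expected the saddle to lie in the middle of the path. The remaining cleavage of N9-C1 should then come as a separate second phase. On the height, the forecaster argued that losing two single bonds and making a high-energy fragment should be costly, but that the amino group would ease the cost.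

Now walk along the path. Two conventions come beforehand: what follows is electronic energy at B3LYP-D3(BJ)/def2-SVP in the gas phase wherever nothing else is named, with each barrier counted from the minimum at the reactant end of the path, and the bond orders are of Wiberg's kind, in the IAO basis and the charges are IAO charges.

Look at the two ring bonds side by side a little way into the change: 25% into the stretch of the path in which the bonds change, the electronic energy at B3LYP-D3(BJ)/def2-SVP in the gas phase stands at 33.8 kcal/mol above the minimum at the reactant end of the path; C3-C5 is 1.96 Å long (bond order 0.71), N9-C1 is 1.44 Å long (0.99).

Next, ask where the top lies. The calculation gives a barrier of 44.5 kcal/mol in electronic energy above the minimum at the reactant end of the path at B3LYP-D3(BJ)/def2-SVP in the gas phase. Beside it stands a barrier of 48.0 kcal/mol in electronic energy above the minimum at the reactant end of the path at ωB97M-V/def2-TZVP//B3LYP-D3(BJ)/def2-SVP in the gas phase. On the height: the blind forecast of 36.0 kcal/mol for the barrier in electronic energy above the minimum at the reactant end of the path at B3LYP-D3(BJ)/def2-SVP in the gas phase came out 8.5 kcal/mol too low. As for the location of the top, the transition state comes at 55% of the stretch of the path in which the bonds change, and the blind forecast that the transition state would be central holds: judged by how far the bond changes have come, the transition state is central.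

What do the two bonds look like at the product end of the stretch? There, 99% into the stretch of the path in which the bonds change, the electronic energy at B3LYP-D3(BJ)/def2-SVP in the gas phase stands at 31.1 kcal/mol above the minimum at the reactant end of the path; C3-C5 is 2.95 Å long (bond order 0.01), N9-C1 is 2.26 Å long (0.13).

That leaves the sequence of the two cuts. The calculation finds that C3-C5 reaches half of its change at 41% of the stretch of the path in which the bonds change, while N9-C1 reaches half of its change at 69% of that stretch. On the sequence: the blind forecast that C3-C5 would change before N9-C1 along the path holds: along the path N9-C1 lags behind C3-C5. On the course of the path as a whole: the forecast that the path would run in two stages does not hold: along the path the bonds change in one stage.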